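Reading `CC[C@:7]1([O:2]C)[N:4]=[N:5]1>>CC[C:7][O:2]C.[N:4]#[N:5]`, the bonds that have to break are C7-N4 and C7-N5, and between the atoms as drawn there is no new bond to make. The step drawn here, read from left to right, is a loss of dinitrogen from a diazirine to a carbene.

On the left of the arrow stands one molecule, `CC[C:7]1([O:2]C)[N:4]=[N:5]1`, and on the right stand two, `CC[C:7][O:2]C` and `[N:4]#[N:5]`. The left-hand molecule holds a ring of three atoms: C7, N4 and N5. N4 and N5 are joined to each other by a double bond as drawn, and each of them is also joined to C7 by a single bond. Neither nitrogen carries any other group. All the substitution sits on C7, the one carbon of the ring. That carbon bears two groups: an ethyl group, attached through its methylene carbon, and a methoxy group, attached through O2. There is no hydrogen on C7. Behind the methylene carbon stands a methyl group, and behind O2 stands another methyl group.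

Now follow the atoms across the arrow. C7-N4 breaks and C7-N5 breaks, which opens the ring and takes both nitrogens away from the carbon as one small molecule. N4-N5, the double bond of the ring, ends up as the triple bond of dinitrogen, and that molecule carries nothing else. C7 keeps two neighbours out of its four: the methylene carbon of the ethyl group and O2. The drawing on the right marks C7 as a carbon with just those two bonds. C7-O2 is drawn as a single bond on both sides of the arrow. The ethyl group stays on C7 and the methoxy group stays on C7, and no hydrogen moves anywhere in the step. Neither side of the arrow carries a formal charge. The atoms to watch are therefore C7, N4 and N5, with O2 and the methylene carbon as the two atoms directly attached to C7 throughout.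

At B3LYP-D3(BJ)/def2-SVP in the gas phase: electronic energies, counted from the minimum at the reactant end of the path; a bond's progress is the share made of its change in Wiberg bond order between the path's two ends. The barrier comes to 27.9 kcal/mol, the reaction energy to +2.1 kcal/mol. At the saddle point C7-N4 measures 1.71 Å (bond order 0.68) and C7-N5 measures 2.01 Å (bond order 0.53). On the mean the two breaking bonds have come 36% of their way at the saddle point; the 54 steps of its class computed alike show a median of 37%, eight of ten between 31% and 42%: this step lies inside that span. Cut in two at their median reaction energy, +2.2 kcal/mol, these steps part so: the half with the lower reaction energies has its saddle points at a median of 35%, the other half at 41%: in this class the bonds have come less far at the saddle points of the steps with the lower reaction energies; this step is of the half with the lower reaction energies. Taken class by class, 154 classes computed alike: the classes' saddle points lie at a median of 26% in the third with the most downhill median reaction energies (-108.0 kcal/mol to -35.0 kcal/mol), 39% in the middle third, 51% in the third at the uphill end (-10.0 kcal/mol to +38.3 kcal/mol); this step's class, at +2.2 kcal/mol, belongs to the last third; for related steps textbooks know this direction, the more downhill the earlier the saddle point, as the Hammond postulate. On a next step of this step's class allow for 6 points to either side of the class's median: eight of ten or more of its steps lie within that; less far the lower that next step's reaction energy. B3LYP-D3(BJ)/def2-SVP puts this step's reaction energy too high: on the same geometries ωB97M-V/def2-TZVP gives -3.3 kcal/mol. In electronic energy the path therefore ends below its start, not above. At ωB97M-V/def2-TZVP the median reaction energy for this step's class would be about -3 kcal/mol in place of +2.2 kcal/mol, so over half of the steps counted for it are downhill, not uphill.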